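`C=C/[CH:5]=[CH:1]\[CH:2]=[CH:3]/[CH2:8]c1ccc(F)cc1>>C=C[CH2:5]/[CH:1]=[CH:2]\[CH:3]=[CH:8]\c1ccc(F)cc1`

`C=C/[CH:5]=[CH:1]\[CH:2]=[CH:3]/[CH2:8]C(F)F>>C=C[CH2:5]/[CH:1]=[CH:2]\[CH:3]=[CH:8]\C(F)F`

As drawn, from left to right, either reaction is a [1,5]-sigmatropic hydrogen shift.

The single change between the two structures is the group on C8: a 4-fluorophenyl ring in the 4-fluorophenyl member, a difluoromethyl group in the difluoromethyl member. The fluorine of the ring stands para to the ring carbon bonded to C8, and the two fluorines of the difluoromethyl group share one carbon, which is bonded directly to C8. The rest of the two reactants is the same open chain: a vinyl group on C5, a double bond between C5 and C1, a single bond from C1 to C2, a double bond between C2 and C3, and a single bond from C3 to C8, a methylene carbon that holds H8 and one further hydrogen. In both members H8-C5 forms and H8-C8 breaks. C8-C3 rises to a double bond, C2-C1 rises to a double bond, C3-C2 drops to a single bond and C1-C5 drops to a single bond. The changed group sits directly on a reacting atom: C8 is one of the two termini of the shift. In each product C5 is a methylene carbon between the vinyl group and a diene running from C1 to C8, and C8 keeps one hydrogen beside the group.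

A barrier means, for both members, the height above the reactant at its lowest located minimum; the kind of energy and the level stay the same throughout: electronic energy, at B3LYP-D3(BJ)/def2-SVP; two barriers that lie 1.0 kcal/mol or less apart count as too close to call; one set of geometries, from the gas phase, serves both media.

In the gas phase, the 4-fluorophenyl member has a barrier of 35.9 kcal/mol and the difluoromethyl member one of 40.3 kcal/mol: the 4-fluorophenyl member has the lower one, by 4.4 kcal/mol.

The 4-fluorophenyl member's barrier stands at 36.8 kcal/mol and the difluoromethyl member's at 41.1 kcal/mol in a conductor-like polarizable continuum model of acetonitrile: the two lie 4.3 kcal/mol apart, and the 4-fluorophenyl member has the lower barrier.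

The 4-fluorophenyl member's barrier moves by +0.9 kcal/mol from the gas phase to the conductor-like model of acetonitrile, the difluoromethyl member's by +0.8 kcal/mol; the difluoromethyl member's barrier less the 4-fluorophenyl member's makes a gap of +4.4 kcal/mol before the change and of +4.3 kcal/mol after, a move of 0.1 kcal/mol.

Among 146 counted pairs that 105 reactions of the class form, the median size of a barrier's move is 0.4 kcal/mol, that of a gap's move 0.2 kcal/mol; 0.6 kcal/mol or less holds for eight of ten gaps; among the 58 pairs with a called gap in the gas phase the order is the same in the conductor-like model of acetonitrile for 53, the other way round for none and too close to call for 5; the count holds this pair too.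

Turning to a further pair of the class, what the gap is in the gas phase serves as the estimate in the conductor-like model of acetonitrile, and 0.6 kcal/mol is what eight of ten keep within; a barrier by itself moves by 0.4 kcal/mol in the median, at least twice as far as a gap (0.2 kcal/mol); these numbers are on the change of medium alone, not on how true the continuum model is.

Here the gap moves by 0.1 kcal/mol and so lies within the 0.6 kcal/mol that eight of ten keep; the pair's order holds: the 4-fluorophenyl member has the lower barrier in the gas phase and in the conductor-like model of acetonitrile.

How often such an estimate holds was counted on some computed cases of the class; for further cases it may hold less often.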